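Given `C1CC1[NH2+:1][BH3-:9].FC(F)(F)[C:4](C1CC1)=[O:8]>>C1CC1[NH:1][BH2:9].FC(F)(F)[C@@H:4](C1CC1)[OH:8]`, what happens at the transition state, and what does it cost?

Seeing these structures, the forecaster reasoned that the trifluoromethyl group on C4 would make that carbon an unusually good hydride acceptor. It reasoned that the hydride on the unsubstituted boron should be reasonably available. The forecaster expected a barrier below that of an ordinary dialkyl ketone with this kind of reagent. The forecaster pictured the hydride motion as leading and the proton motion as lagging. It argued that the negative charge developing on O8 would eventually pull H1 off N1. The forecaster expected H1-N1 to be only slightly stretched at the transition state, and it expected H9-C4 to be still long. The forecaster concluded that the transition state would be early, since the electron-poor ketone should be attacked readily and the proton should have hardly begun to move.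

Now set that reasoning aside and look at what is drawn. The step drawn here, read from left to right, is a transfer of two hydrogens from an amine borane to a carbonyl group. Partner A is `[BH3-:9][NH2+:1]C1CC1`, which bears N1, H1, H9 and B9, and partner B is `[O:8]=[C:4](C1CC1)C(F)(F)F`, which bears C4 and O8. In partner A the nitrogen N1 carries a cyclopropyl ring, H1 and the boron B9, and B9 carries H9. In partner B the carbon C4 carries a cyclopropyl ring and a trifluoromethyl group, and it is doubly bonded to O8. As drawn, H9 goes from B9 to C4 and H1 goes from N1 to O8, so two bonds form, H1-O8 and H9-C4, and two break, H1-N1 and B9-H9. C4-O8 drops to a single bond. Both cyclopropyl rings stay as drawn.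

The path runs in one stage. For the energies that come next, energies are given in electronic energy at ωB97M-V/def2-TZVP//B3LYP-D3(BJ)/def2-SVP in the gas phase and a barrier is counted from the separated molecules, unless something else is named. The overall balance is a -24.3 kcal/mol reaction energy in electronic energy between the separate, relaxed molecules of the two sides at ωB97M-V/def2-TZVP//B3LYP-D3(BJ)/def2-SVP in the gas phase. How high is the climb? The calculation gives an 11.1 kcal/mol barrier in electronic energy above the complex of the two partners at ωB97M-V/def2-TZVP//B3LYP-D3(BJ)/def2-SVP in the gas phase. A second figure is a 1.1 kcal/mol barrier in electronic energy above the separated molecules at ωB97M-V/def2-TZVP//B3LYP-D3(BJ)/def2-SVP in the gas phase. The blind forecast of 18.0 kcal/mol for the barrier in electronic energy above the separated molecules at ωB97M-V/def2-TZVP//B3LYP-D3(BJ)/def2-SVP in the gas phase lies 16.9 kcal/mol over the calculated value.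

Now take the new bond to carbon. The optimised structure has H9-C4 at 1.40 Å at the transition state, and the path ends with H9-C4 at 1.11 Å at the product end of the path. The blind forecast of 1.55 Å for H9-C4 at the transition state is 0.15 Å longer than the calculated value.

Then comes the bond that H1 leaves. For H1, compare H1-N1 at 1.03 Å at the reactant end of the path with H1-N1 at 1.10 Å at the transition state. The forecast of 1.08 Å for H1-N1 is 0.02 Å shorter than the calculated value and counts as a hit. The two other bonds of the exchange appear as H1-O8 at 1.46 Å and B9-H9 at 1.37 Å.

What does it cost to reach that shape? The electronic distortion energy of partner A at B3LYP-D3(BJ)/def2-SVP in the gas phase, 16.2 kcal/mol, is larger than that of partner B, 15.1 kcal/mol. Against that stands an electronic interaction energy of -37.0 kcal/mol between the two distorted partners at the transition state at B3LYP-D3(BJ)/def2-SVP in the gas phase. As for the frontier orbitals, the gap from the HOMO of partner B to the LUMO of partner A at B3LYP-D3(BJ)/def2-SVP, 8.4 eV, is larger than the gap from the HOMO of partner A to the LUMO of partner B at B3LYP-D3(BJ)/def2-SVP, 5.7 eV.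

Next, a note on the electronic description: bond orders are Wiberg bond orders in the IAO basis and charges are IAO charges, at B3LYP-D3(BJ)/def2-SVP. On boron, compare B9 with a charge of -0.35 e at the reactant end of the path with B9 with a charge of -0.16 e at the transition state. Look now at the bonds themselves. The bond order of H1-O8 at the transition state, 0.23, is smaller than that of H9-C4, 0.40. The bond order of B9-H9 at the transition state, 0.52, is smaller than that of H1-N1, 0.66. The drawn double bond appears with a bond order of 1.39 for C4-O8 at the transition state, and the link between boron and nitrogen with a bond order of 0.88 for B9-N1.

How far has each bond come? H9-C4 stands at 43% of its change in bond order, and B9-H9 stands at 47% of its change in bond order. H1-O8 stands at 23% of its change in bond order, and H1-N1 stands at 22% of its change in bond order. On average the four forming and breaking bonds stand at 34% of their change in bond order. The calculation assigns a synchronicity of 0.78 at the transition state. The blind forecast that the transition state would be early holds: the transition state is early.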